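`[H]/N=[C:6](/C)[CH2:7]/[C:8](C(=C)C)=[N:1]/O`

Four atoms make up the ring at the saddle point of this step: N1, C6, C7 and C8. The reaction as drawn is `[H]/N=[C:6](/C)[CH2:7]/[C:8](C(=C)C)=[N:1]/O>>[H]/N=[C:6](/C)[N:1](O)[C:8](C(=C)C)=[CH2:7]`.

Read the two sides against each other. C6 carries a methyl group and an imine nitrogen with its hydrogen, and that whole unit changes its point of attachment. The C6-C7 bond breaks and a new N1-C6 bond forms. The C8-C7 bond rises to a double bond, and N1-C8 drops to a single bond. The hydroxyl group stays on N1 and the isopropenyl group stays on C8. In the product N1 carries three groups, and C7 has become a methylene end.

For someone who makes molecules, the questions are plain. How high is the barrier to this shift? How much does that number change from one level to another? The saddle point and the minima on both sides were optimised at B3LYP-D3(BJ)/def2-SVP, and every other level here is a single point on those geometries. The level is B3LYP-D3(BJ)/def2-SVP in the gas phase and the energies are given in electronic energy, unless something else is named; a barrier is counted from the minimum at the reactant end of the path.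

On its own geometries, the step comes out with a 63.4 kcal/mol barrier in electronic energy above the minimum at the reactant end of the path at B3LYP-D3(BJ)/def2-SVP in the gas phase. With the dispersion term left off and the basis set kept, the calculation puts the step at a 63.7 kcal/mol barrier in electronic energy above the minimum at the reactant end of the path at B3LYP/def2-SVP//B3LYP-D3(BJ)/def2-SVP in the gas phase. Two further levels change both the method and the basis set. One of them yields a 67.5 kcal/mol barrier in electronic energy above the minimum at the reactant end of the path at M06-2X/def2-TZVP//B3LYP-D3(BJ)/def2-SVP in the gas phase. The other yields a 67.3 kcal/mol barrier in electronic energy above the minimum at the reactant end of the path at ωB97M-V/def2-TZVP//B3LYP-D3(BJ)/def2-SVP in the gas phase.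

Now the two ends of the path, from the reactant to the product with its new N1-C6 bond. The geometry's own level assigns a reaction energy of 8.0 kcal/mol in electronic energy between the minima at the two ends of the path at B3LYP-D3(BJ)/def2-SVP in the gas phase. Leaving off the dispersion term yields a reaction energy of 8.7 kcal/mol in electronic energy between the minima at the two ends of the path at B3LYP/def2-SVP//B3LYP-D3(BJ)/def2-SVP in the gas phase. The next single point comes to a reaction energy of 8.4 kcal/mol in electronic energy between the minima at the two ends of the path at M06-2X/def2-TZVP//B3LYP-D3(BJ)/def2-SVP in the gas phase. The remaining one comes to a reaction energy of 9.6 kcal/mol in electronic energy between the minima at the two ends of the path at ωB97M-V/def2-TZVP//B3LYP-D3(BJ)/def2-SVP in the gas phase.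

How far does each barrier stand from the one on the geometry's own level? Take the dispersion term to begin with. At B3LYP-D3(BJ)/def2-SVP, in electronic energy, the D3(BJ) dispersion term moves the barrier, counted from the minimum at the reactant end of the path, by 0.3 kcal/mol, which counts as about the same. Turning to the next level, going from B3LYP-D3(BJ)/def2-SVP to M06-2X/def2-TZVP//B3LYP-D3(BJ)/def2-SVP, in electronic energy in the gas phase, raises the barrier, counted from the minimum at the reactant end of the path, by 4.1 kcal/mol. For the remaining level, going from B3LYP-D3(BJ)/def2-SVP to ωB97M-V/def2-TZVP//B3LYP-D3(BJ)/def2-SVP, in electronic energy in the gas phase, raises the barrier, counted from the minimum at the reactant end of the path, by 3.8 kcal/mol.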